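On seeing `CN(C)C(=O)[C@H:5]1[CH2:11][C@@H:8]2[CH:2]=[CH:1][C@H:7]1[CH:4]=[CH:10]2>>CN(C)C(=O)[CH:5]=[CH2:11].[cH:8]1[cH:2][cH:1][cH:7][cH:4][cH:10]1`, the forecaster thought of a bicycle shedding the bridge C5-C11 and leaving a six-carbon ring behind.

Read the drawing slowly. C7 and C8 are the bridgeheads of the reactant, and three bridges run between them. One bridge is C1 and C2, joined by a double bond, with C1 on C7 and C2 on C8. The second is C4 and C10, again joined by a double bond, with C4 on C7 and C10 on C8. The third bridge is saturated: C5 sits on C7, C11 sits on C8, and a single bond joins C5 to C11. Any two bridges make a six-membered ring with the bridgeheads. The dimethylamide group hangs on C5, and C11 is a plain methylene. The two bonds that break are C7-C5 and C8-C11, one at each bridgehead. On the right of the arrow stand benzene, built from the six remaining carbons, and an alkene that still carries the dimethylamide group, with C5-C11 risen to a double bond. The path in question has the s-cis shape, with the carbonyl oxygen on the same side of its bond to C5 as the forming double bond C5-C11.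

The step drawn here, read from left to right, is a retro-Diels-Alder loss of an alkene from a bicyclooctadiene to an arene.

The forecaster reasoned that the dimethylamide group on C5 would make itself felt. The forecaster thought that the character developing at C5 would spread into the carbonyl. The forecaster argued that C11 would get no such help as an unactivated methylene. The bond at the substituted carbon should therefore open further, with C7-C5 the longer and more advanced of the two and C8-C11 trailing it. The forecaster expected the s-cis arrangement to let the carbonyl conjugate with the forming alkene and to take something off the barrier. The pull toward benzene should draw the transition state toward the reactant side, but the forecaster reasoned that both bonds would still need to stretch a good way. The forecaster concluded that the transition state would be central. From these thoughts it guessed a barrier and a length for each of the two bonds.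

Now for what the calculation says, where barriers are counted from the reactant at its lowest located minimum; unless something else is named they are given in free energy (harmonic, 1 M), in the gas phase, at ωB97X-D/def2-TZVP//B3LYP-D3(BJ)/def2-SVP. The step as drawn comes with a -18.5 kcal/mol reaction energy in free energy (harmonic, 1 M) between the separate, relaxed molecules of the two sides at ωB97X-D/def2-TZVP//B3LYP-D3(BJ)/def2-SVP in the gas phase.

And how high is the climb to the saddle point? On the geometries optimised at B3LYP-D3(BJ)/def2-SVP, the saddle point's and those of the minima on both sides, the barrier in free energy (harmonic, 1 M) above the reactant at its lowest located minimum in the gas phase comes to 19.9 kcal/mol at B3LYP-D3(BJ)/def2-SVP, 17.6 kcal/mol at B3LYP-D3(BJ)/def2-TZVP, 24.6 kcal/mol at M06-2X/def2-TZVP, 27.6 kcal/mol at ωB97M-V/def2-TZVP and 27.0 kcal/mol at ωB97X-D/def2-TZVP. The blind forecast of 32.0 kcal/mol for the barrier in free energy (harmonic, 1 M) above the reactant at its lowest located minimum at ωB97X-D/def2-TZVP//B3LYP-D3(BJ)/def2-SVP in the gas phase came out 5.0 kcal/mol too high.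

The saddle point itself has a single imaginary frequency of 553i cm-1, and the path runs in one stage. Take the bond to the methylene carbon: the path opens with C8-C11 measuring 1.57 Å at the reactant end of the path, and the saddle point has C8-C11 measuring 1.93 Å at the transition state. The forecast of 2.15 Å for C8-C11 came out 0.22 Å too long.

On the amide side, the path opens with C7-C5 measuring 1.59 Å at the reactant end of the path, and the saddle point has C7-C5 measuring 2.25 Å at the transition state. The forecast of 2.35 Å for C7-C5 came out 0.10 Å too long, which counts as a hit. Side by side, C8-C11 at the transition state, 1.93 Å, is shorter than C7-C5, 2.25 Å. In the motion across the saddle point, of the stretching of the two breaking bonds in the imaginary mode, C8-C11 makes up 67%.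

For the numbers on bonding, by bond order is meant the Wiberg bond order in the IAO basis, by charge the IAO charge, at B3LYP-D3(BJ)/def2-SVP. At the saddle point, the bond order of C8-C11 at the transition state, 0.57, is larger than that of C7-C5, 0.39. The departing bridge has C5-C11 with a bond order of 1.34 at the transition state. Around the bridgehead C8 the ring shows C8-C2 with a bond order of 1.16 and C8-C10 with a bond order of 1.17. Around C7 it shows C1-C7 with a bond order of 1.22 and C7-C4 with a bond order of 1.23. The two drawn double bonds of the ring carry C2-C1 with a bond order of 1.68 and C4-C10 with a bond order of 1.67.

How far have the two breaking bonds come? C8-C11 has made 41% of its change in bond order, and C7-C5 has made 58% of its change in bond order. C7-C5 is further along than C8-C11 at the transition state. The two breaking bonds have made 49% of their change in bond order on average at the transition state, with a synchronicity of 0.82 at the transition state. The blind forecast that the transition state would be central holds: this is a central transition state.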